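Here is the step on the board: `C[c:2]1[n:6][cH:9][cH:8][n:7][n:5]1.C1CC([CH:4]=[CH2:3])C1>>C[C@:2]12[N:6]=[CH:9][C@H:8]([N:7]=[N:5]1)[C@@H:4](C1CCC1)[CH2:3]2`. Start with what you can read off the drawing. The left partner, `C[c:2]1[n:6][cH:9][cH:8][n:7][n:5]1`, is a six-membered ring of three nitrogens and three carbons. C2 carries the methyl group and stands between two nitrogens, N5 and N6. C8 and C9 each carry one hydrogen, and N7 is bonded to both C8 and N5. The right partner, `[CH2:3]=[CH:4]C1CCC1`, is an alkene with a four-membered ring on it: C4 carries that ring and one hydrogen, and C3 is the methylene end. Neither partner bears a formal charge.

Which bonds must form? Look at the product, `C[C@:2]12[CH2:3][C@H:4](C3CCC3)[C@H:8]([CH:9]=[N:6]1)[N:7]=[N:5]2`. C2 is now bonded to C3, and C8 is bonded to C4, so C2-C3 forms and C8-C4 forms. Notice which ends meet: the carbon with the methyl group takes the methylene end, and C8 takes the carbon with the four-membered ring. Count around the ring of the left partner: two atoms lie between C2 and C8 on either side. What becomes of that ring? It survives as two bridges between C2 and C8, one made of N6 and C9, the other of N5 and N7. C3 and C4 make the third bridge, and each of the three bridges has two atoms. Does any bond break outright? None does: every other change is a change of bond order. C2 and C8 each end up with four single bonds, and the double bonds of the product stand inside the two nitrogen-bearing bridges.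

How high is the saddle point on the way to this bicycle?

Each number in a solvent rests on single points at the gas-phase geometries, in electronic energy at B3LYP-D3(BJ)/def2-SVP, and is set against the gas phase; the barrier is counted from the complex of the two partners; up to 0.5 kcal/mol counts as about the same. For this step the calculation finds a barrier of 20.8 kcal/mol in the gas phase. In acetonitrile the conductor-like model lowers the barrier by 0.6 kcal/mol and SMD leaves it unchanged to the tenth of a kcal/mol: the second counts as about the same as in the gas phase. In toluene the conductor-like model lowers the barrier by 0.3 kcal/mol and SMD raises it by 0.6 kcal/mol: the first counts as about the same as in the gas phase. Acetonitrile and toluene leave the barrier about where the other does, 0.3 kcal/mol apart, both in the conductor-like model. Charges are IAO charges. The labelled atoms are the ring atoms C2, N5, N6, N7, C8 and C9 of `C[c:2]1[n:6][cH:9][cH:8][n:7][n:5]1` and the alkene carbons C3 and C4: C2-C3 and C8-C4 form, C3-C4 drops to a single bond, N5-N7 and N6-C9 rise to double bonds, and C2-N5, N7-C8, C2-N6 and C9-C8 drop to single bonds. At the transition state the labelled atoms bear about as much charge, signs aside, as at the reactant end of the path. Of every 100 steps computed alike whose labelled atoms bear about as much charge, signs aside, at the transition state, acetonitrile in the conductor-like model lowers the barrier in 54, leaves it about the same in 33 and raises it in 13: this step is one of the 54 with the lower barrier; in SMD acetonitrile leaves this step's barrier about the same.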